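Two bonds have to be made in `Br[C:1]([CH:7]=[CH2:9])=[CH2:4].c1coc(C[CH:6]=[O:5])n1>>Br[C:1]1=[CH:7][CH2:9][C@H:6](Cc2ncco2)[O:5][CH2:4]1`: C9-C6 and C4-O5. Nothing is broken outright, yet the drawing also demands a reshuffling of the bonds around them. C6-O5 drops to a single bond, C1-C4 drops to a single bond, C9-C7 drops to a single bond, and C7-C1 rises to a double bond. The step drawn here, read from left to right, is a hetero-Diels-Alder reaction of a diene with a heterodienophile. The new bonds tie the two ends of the diene to the carbonyl group of the aldehyde: C9 to C6, and C4 to O5. The product ring has six members, namely C1, C7, C9, C6, O5 and C4. The bromine stays on C1, and C6 carries the side chain, a methylene link to a five-membered ring holding nitrogen and oxygen. The saddle point located by the calculation is exo, and its reacting atoms form a ring of six atoms.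

How high is that saddle point? Does the height depend on the kind of energy quoted, and by how much from one kind to the next? All the figures below belong to one and the same saddle point and one and the same pair of separated molecules. The setting, unless another is named: electronic energy, ωB97M-V/def2-TZVP//B3LYP-D3(BJ)/def2-SVP, the gas phase, with a barrier measured from the separated molecules. Here the calculation finds a 24.5 kcal/mol barrier at ωB97M-V/def2-TZVP//B3LYP-D3(BJ)/def2-SVP in the gas phase, in electronic energy, above the separated molecules.

Vibrations enter with the next term. Zero-point energy is the energy of vibration that a molecule retains even at absolute zero. With this term counted, the step stands at a 27.0 kcal/mol barrier at ωB97M-V/def2-TZVP//B3LYP-D3(BJ)/def2-SVP in the gas phase, in electronic energy with zero-point energy, above the separated molecules. Enthalpy is the next kind of energy, and the step then carries a 26.0 kcal/mol barrier at ωB97M-V/def2-TZVP//B3LYP-D3(BJ)/def2-SVP in the gas phase, in enthalpy, above the separated molecules.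

Free energy comes next, and two further conventions enter with it: the treatment of the low modes and the standard state. With the harmonic treatment, the step shows a 40.6 kcal/mol barrier at ωB97M-V/def2-TZVP//B3LYP-D3(BJ)/def2-SVP in the gas phase, in free energy (harmonic, 1 atm), above the separated molecules. Keeping that standard state and passing to the treatment after Grimme, the calculation arrives at a 41.4 kcal/mol barrier at ωB97M-V/def2-TZVP//B3LYP-D3(BJ)/def2-SVP in the gas phase, in free energy (low modes after Grimme, 1 atm), above the separated molecules. The remaining convention is the standard state itself. The molar standard state with harmonic modes gives a 38.7 kcal/mol barrier at ωB97M-V/def2-TZVP//B3LYP-D3(BJ)/def2-SVP in the gas phase, in free energy (harmonic, 1 M), above the separated molecules. The same standard state with the Grimme treatment gives a 39.5 kcal/mol barrier at ωB97M-V/def2-TZVP//B3LYP-D3(BJ)/def2-SVP in the gas phase, in free energy (low modes after Grimme, 1 M), above the separated molecules.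

What remains is the far end of the path, the ring with C1 and C7 joined by a double bond. Which energy separates it from the starting molecules? The step has a reaction energy of -27.7 kcal/mol at ωB97M-V/def2-TZVP//B3LYP-D3(BJ)/def2-SVP in the gas phase, in electronic energy, between the minima at the two ends of the path. It also has a reaction energy of -25.8 kcal/mol at B3LYP-D3(BJ)/def2-SVP in the gas phase, in electronic energy, between the minima at the two ends of the path.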